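How much of the new ring exists at the top of the climb? Let us put the step on the board: `c1ccc([C:2]#[N+:3][CH2-:1])cc1.C/[CH:7]=[CH:9]\C(F)(F)F>>C[C@@H:7]1[CH2:1][N:3]=[C:2](c2ccccc2)[C@@H:9]1C(F)(F)F`. As drawn, from left to right, this step is a 1,3-dipolar cycloaddition of a nitrile ylide to an alkene. Partner A is `[CH2-:1][N+:3]#[C:2]c1ccccc1`, which bears C1, C2 and N3, and partner B is `C/[CH:7]=[CH:9]\C(F)(F)F`, which bears C7 and C9.

We start with the drawing. The product holds a five-membered ring with one nitrogen in it. Two bonds form, C2-C9 and C1-C7. C9-C7 drops to a single bond. Partner A is drawn with a positive charge on N3 and a negative charge on C1, and the product carries no formal charges. C2 and N3 stay joined, with a triple bond on the left of the arrow and a double bond on the right.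

Now the groups at the reacting atoms. C1 is a methylene end, and C2 bears the phenyl ring. C7 carries the methyl group, and C9 carries the trifluoromethyl group. Each new bond therefore joins a different pair of surroundings. Does one of them come further than the other by the saddle point? Which partner gives electrons on the way there? And how high is the climb?

We begin with the geometry. The optimised saddle point has lengths of 2.51 Å for C2-C9 and 2.41 Å for C1-C7 at the transition state. At the other end of the path we find C2-C9 measuring 1.54 Å at the product end of the path and C1-C7 measuring 1.54 Å.

Bond orders take us further, and here the charges are IAO charges and the bond orders are of Wiberg's kind, in the IAO basis, at B3LYP-D3(BJ)/def2-SVP. The saddle point carries C2-C9 with a bond order of 0.21 at the transition state, beside C1-C7 with a bond order of 0.26. Its old framework shows C9-C7 with a bond order of 1.63 and C1-N3 with a bond order of 1.44.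

How far has each new bond travelled? C2-C9 stands at 20% of its change in bond order, and C1-C7 stands at 25% of its change in bond order. C1-C7 and C2-C9 are about equally far along at the transition state. The two forming bonds have made 23% of their change in bond order on average at the transition state, and this is an early transition state. Does anything interrupt the way from the two molecules to the ring? The path has a single stage.

Next, the flow of electrons between the partners. Partner A has given up 0.15 e of charge at the transition state, and partner B has taken up 0.15 e of charge at the transition state. Turning to the frontier orbitals of the two separate molecules, the gap from the HOMO of partner A to the LUMO of partner B at B3LYP-D3(BJ)/def2-SVP, 4.7 eV, is smaller than the gap from the HOMO of partner B to the LUMO of partner A at B3LYP-D3(BJ)/def2-SVP, 6.2 eV.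

That leaves the energies, for which energies are given in free energy (harmonic, 1 M) at ωB97X-D/def2-SVP//B3LYP-D3(BJ)/def2-SVP in the gas phase and a barrier is counted from the separated molecules, unless something else is named. For the climb to the saddle point, the calculation gives a barrier of 14.2 kcal/mol above the separated molecules, in free energy (harmonic, 1 M) at ωB97X-D/def2-SVP//B3LYP-D3(BJ)/def2-SVP in the gas phase. The step ends with a reaction energy of -62.5 kcal/mol between the separate, relaxed molecules of the two sides, in free energy (harmonic, 1 M) at ωB97X-D/def2-SVP//B3LYP-D3(BJ)/def2-SVP in the gas phase.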